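`[CH:6]#[N+:5][NH-:7].C[C:8](C#N)=[CH2:1]`

Which bonds have to be made here? Read C6-C8 and N7-C1 off the reaction as drawn: `[CH:6]#[N+:5][NH-:7].C[C:8](C#N)=[CH2:1]>>C[C@:8]1(C#N)[CH:6]=[N:5][NH:7][CH2:1]1`. The step drawn here, read from left to right, is a 1,3-dipolar cycloaddition of a nitrile imine to an alkene.

Take the nitrile imine `[CH:6]#[N+:5][NH-:7]` now. What does it hold? It is a chain of three heavy atoms, C6, N5 and N7. C6 carries one hydrogen and a triple bond to N5. N5 carries a formal positive charge, and N7 carries one hydrogen and a formal negative charge. C6 and N7 are the two ends of the chain, and these are the atoms that take up new partners.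

Now the alkene `C[C:8](C#N)=[CH2:1]`. Its double bond runs between C1 and C8. C1 is a methylene end with two hydrogens, and C8 bears a methyl group and a cyano group. What pairs with what? C6 bonds to C8, the carbon with the two groups, and N7 bonds to C1, the methylene end.

Which other bonds change? C6-N5 drops from a triple to a double bond, and C8-C1 drops to a single bond. Does anything break as drawn? Nothing does: two bonds form, and no bond is lost. N5-N7 is drawn as a single bond on both sides of the arrow. The formal charges on N5 and N7 are absent from the drawn product.

What do you have at the saddle point? The reacting atoms C1, C8, C6, N5 and N7 form a ring of five atoms there.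

And what is new in `C[C@:8]1(C#N)[CH:6]=[N:5][NH:7][CH2:1]1`? It has a five-membered ring, closed by the two new bonds. C8 is now a ring carbon with its methyl and cyano groups, drawn as a stereocentre, while C6 and N7 each keep their hydrogen.

Counted from the separated molecules; in this class two molecules meet at the saddle point; all at B3LYP-D3(BJ)/def2-SVP in the gas phase, the geometries and harmonic frequencies too. The energy that vibrations keep at absolute zero, the zero-point energy, differs between starting point and saddle point: that difference is added. In electronic energy 4.6 kcal/mol, with zero-point energy 6.1 kcal/mol: this reaction's correction comes to +1.5 kcal/mol. In the 176 reactions counted for this class the median correction is +1.4 kcal/mol, four in five from +0.8 kcal/mol to +1.6 kcal/mol. For a further reaction of the class: its electronic barrier plus 1.4 kcal/mol, margin 0.6 kcal/mol: enough in at least four of five counted reactions. For this reaction the sum is 6.0 kcal/mol, the computed barrier 6.1 kcal/mol: a gap of 0.1 kcal/mol, inside the margin.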